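What actually happens, bond by bond, when this amine borane and carbon dioxide react?

Let us take it slowly and begin at the reactant end, with the reaction written out in full: `C[N@H+:3](c1ccccc1)[BH3-:7].O=[C:8]=[O:1]>>C[N:3](c1ccccc1)[BH2:7].O=[CH:8][OH:1]`. Read the left side atom by atom. N3 carries a methyl group, a phenyl ring, H3 and B7, and it bears a formal positive charge. B7 carries H7 and two further hydrogens, and it bears a formal negative charge. In the second molecule C8 is bonded to two oxygens, O1 being one of them, with a double bond to each. Now read the right side. C8 has gained H7, O1 has gained H3, and N3 and B7 stay joined, each short of one hydrogen.

The step drawn here, read from left to right, is a transfer of two hydrogens from an amine borane to carbon dioxide.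

Comparing the two sides tells you which bonds are at stake: H3-O1 and H7-C8 form, and H3-N3 and B7-H7 break. In the drawing, C8-O1 drops to a single bond. Notice that H3 and H7 stand on N3 and B7, two atoms joined to each other, and that they go to O1 and C8, again two atoms joined to each other.

To follow the path we need a common footing. The setting, unless another is named: electronic energy, B3LYP-D3(BJ)/def2-SVP, the gas phase, with a barrier measured from the complex of the two partners. Charges are IAO charges and bond orders are Wiberg bond orders in the IAO basis.

Take H3 and H7 in turn, each with the atom it leaves and the atom it goes to. In the calculation, at 1% of the stretch of the path in which the bonds change, the electronic energy at B3LYP-D3(BJ)/def2-SVP in the gas phase is 8.3 kcal/mol above the complex of the two partners, with H3-O1 at 1.69 Å (bond order 0.08), H7-C8 at 2.07 Å (0.04), H3-N3 at 1.02 Å (0.80), B7-H7 at 1.22 Å (0.93).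

Where does the transition state lie? The transition state is reached at 48% of the stretch of the path in which the bonds change. The climb to it comes out as a 22.9 kcal/mol barrier at B3LYP-D3(BJ)/def2-SVP in the gas phase, in electronic energy, above the complex of the two partners. Beside that number stands a 28.6 kcal/mol barrier at ωB97M-V/def2-TZVP//B3LYP-D3(BJ)/def2-SVP in the gas phase, in electronic energy, above the complex of the two partners.

How far have the bonds changed by then? The four forming and breaking bonds have made 57% of their change in bond order at the transition state, on average: by that measure (under 40% early, over 60% late) it is central; where it lies on the way, in per cent of the stretch, is another measure.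

Do H3-O1 and H3-N3, the two bonds at H3, change together or one after the other? Along the path H3-O1 and H3-N3 change together.

And how do the two bonds at H7 stand at the transition state? At the transition state, B7-H7 and H7-C8 are about equally far along.

How do they compare with the bonds at H3? B7-H7 is further along than H3-N3 at the transition state, and at the transition state, H3-O1 is less advanced than H7-C8. The path has a single stage.

Now go back to H3 and H7, this time with O1 and C8 in view, and with N3 and B7 as the atoms they leave. At 97% of the stretch of the path in which the bonds change, the electronic energy at B3LYP-D3(BJ)/def2-SVP in the gas phase is 9.0 kcal/mol above the complex of the two partners, with H3-O1 at 0.98 Å (bond order 0.77), H7-C8 at 1.12 Å (0.85), H3-N3 at 1.87 Å (0.07), B7-H7 at 2.02 Å (0.05). The point at 97% of that stretch is not the path's end: its energy stands 7.0 kcal/mol above the minimum at the product end of the path. The calculation finds a reaction energy of 2.0 kcal/mol at B3LYP-D3(BJ)/def2-SVP in the gas phase, in electronic energy, between the minima at the two ends of the path.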